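Bonds to make and break, read off `C1CC([N+:4]([CH-:9][CH:3]=[CH2:2])=[CH2:1])C1>>C1CC([N:4]2[CH:9]=[CH:3][CH2:2][CH2:1]2)C1`: C1-C2 forms, N4-C1 drops to a single bond, C3-C2 drops to a single bond, C9-C3 rises to a double bond. As drawn, from left to right, this step is a 1,5-electrocyclisation of a C-vinyl azomethine ylide. Note to self: of those four bonds, one is new and three only change order, and nothing comes off. No bond goes away entirely and no atom leaves.

The reactant is neutral overall but is drawn with two formal charges side by side: plus on N4, minus on C9. N4 has three carbon neighbours: C1, C9 and a carbon of the cyclobutyl ring. The N4-C1 link is drawn double, and C1 is a bare methylene end with two hydrogens and nothing else on it. C9 carries one hydrogen and is joined by a single bond to C3. C3 also carries one hydrogen and is drawn double to C2. C2 is the second methylene end, again with two hydrogens. The chain C1, N4, C9, C3, C2 holds five atoms, and its two end carbons are the ones that have to meet. Neither end has a substituent, and neither do C9 and C3. The only group elsewhere is the cyclobutyl ring on N4. That ring has four carbons and none of its bonds changes.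

In the product `[CH:3]1=[CH:9][N:4](C2CCC2)[CH2:1][CH2:2]1`, C1-C2 closes a five-membered ring through N4 and no formal charge remains. C1 and C2 are now saturated methylene carbons, the ring's one double bond lies between C9 and C3, and N4 is an uncharged nitrogen that still bears the cyclobutyl ring.

Electronic energies in the gas phase, barriers from the reactant at its lowest located minimum; both levels on geometries from B3LYP-D3(BJ)/def2-SVP. Between B3LYP-D3(BJ)/def2-SVP and B3LYP-D3(BJ)/def2-TZVP this step's barrier moves by +0.7 kcal/mol: from 10.5 kcal/mol to 11.2 kcal/mol. Its class, 93 steps computed alike, has a median of +0.5 kcal/mol for that change, with eight of ten from +0.3 kcal/mol to +1.0 kcal/mol: this step lies inside that span. Between B3LYP-D3(BJ)/def2-SVP and B3LYP-D3(BJ)/def2-TZVP the class's median move is small, +0.5 kcal/mol: on a next step of this class computed alike it is the allowance that counts: 0.5 kcal/mol around the barrier at B3LYP-D3(BJ)/def2-SVP with the median added, as in eight of ten or more of these steps. For this step the sum is 11.0 kcal/mol and the barrier at B3LYP-D3(BJ)/def2-TZVP 11.2 kcal/mol: 0.2 kcal/mol apart, within the allowance; taken as it is, the barrier at B3LYP-D3(BJ)/def2-SVP misses that at B3LYP-D3(BJ)/def2-TZVP by 0.7 kcal/mol; this step is one of the 93 steps counted.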